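In the step `Fc1ccc([C:1](=[CH2:4])[N-:8][N+:3]#[C:9]c2ccccc2)cc1>>Fc1ccc([C:1]2=[N:8][N:3]=[C:9](c3ccccc3)[CH2:4]2)cc1`, a para-fluorophenyl group sits on C1 and a phenyl group sits on C9. The step drawn here, read from left to right, is a 1,5-electrocyclisation of an N-vinyl nitrile imine.

The reactant `[CH2:4]=[C:1]([N-:8][N+:3]#[C:9]c1ccccc1)c1ccc(F)cc1` is an open chain of five reacting atoms, running from C4 through C1, N8 and N3 to C9. C4 is the methylene end of the chain: it bears two hydrogens and is joined to C1 by a double bond. C1 bears the fluorophenyl group and is joined to N8 by a single bond. N8 carries the formal negative charge and has two neighbours, C1 and N3. N3 carries the formal positive charge and also has two neighbours, N8 and C9, the second through a triple bond. C9 is the other end of the chain, and the phenyl group is its one further substituent. The two formal charges therefore stand on adjacent nitrogens, and the carbon-carbon double bond is attached to the negative one.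

C9-C4 forms as the new bond and closes the chain into a ring. N8-C1 rises to a double bond. C1-C4 drops to a single bond. C9-N3 drops from a triple bond to a double bond. The link between the two nitrogens is drawn as a single bond on both sides, and C4 keeps its two hydrogens. The product `Fc1ccc([C:1]2=[N:8][N:3]=[C:9](c3ccccc3)[CH2:4]2)cc1` is an uncharged five-membered ring, in which C4 is a methylene group between C1 and C9, and C1 and C9 each bear their aryl group and a double bond to nitrogen.

In this class one molecule passes through the saddle point; level, geometries and harmonic frequencies: B3LYP-D3(BJ)/def2-SVP; an ideal gas, 298.15 K, 1 atm; barriers count from the reactant at its lowest located minimum. A Gibbs free energy of activation adds to the electronic barrier the changes in zero-point energy, thermal enthalpy and, times minus the temperature, entropy. A correction of +1.0 kcal/mol leads from 15.8 kcal/mol in electronic energy to 16.8 kcal/mol in free energy. By itself the entropy term is +2.2 kcal/mol: on one molecule's way to the saddle point, translation and nearly all rotation stay as they were. Over 99 counted reactions of the class: a median of +0.7 kcal/mol, -0.1 kcal/mol to +1.2 kcal/mol for four in five; here it lies inside that range. For a further reaction of the class: its electronic barrier plus 0.7 kcal/mol, margin 0.8 kcal/mol: enough in at least four of five counted reactions. 15.8 kcal/mol plus 0.7 kcal/mol makes 16.5 kcal/mol; computed: 16.8 kcal/mol; the gap, 0.3 kcal/mol, lies inside the margin.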